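`[CH3:1][OH:7].CC(C)(c1ccccn1)[CH:4]=[O:9]>>[CH2:1]=[O:7].CC(C)(c1ccccn1)[CH2:4][OH:9]`

`[CH3:1][OH:7].CC(=O)N(C)C(C)(C)[CH:4]=[O:9]>>[CH2:1]=[O:7].CC(=O)N(C)C(C)(C)[CH2:4][OH:9]`

Taken from left to right as drawn, the one reaction is an uncatalysed transfer of two hydrogens from an alcohol to a carbonyl group and so is the other.

The single change between the two structures is one group: the 2-pyridyl member carries a 2-pyridyl group where the acetyl(methyl)amino member carries an acetyl(methyl)amino group. On the left-hand side of each reaction stand methanol, with H1 on C1 and H7 on O7, and an aldehyde whose carbonyl group joins C4 to O9. On the right-hand side stand formaldehyde and a primary alcohol, with the former H1 on C4 and the former H7 on O9. The change of bonds is the same for both members. H1-C4 and H7-O9 are new bonds on the right-hand side, while H1-C1 and O7-H7 are gone from it. C1-O7 rises to a double bond, and C4-O9 drops to a single bond. On both sides, the changed group is attached to the carbon next to C4, so one carbon stands between the group and C4. The 2-pyridyl member makes this attachment through the ring carbon adjacent to the ring nitrogen, and the acetyl(methyl)amino member through its nitrogen. The group belongs to the molecule that holds C4 and O9; C1 and O7 lie in the other molecule.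

Two reaction energies within 1.0 kcal/mol of each other are too close to call; otherwise the more negative one is named as the lower; the level B3LYP-D3(BJ)/def2-SVP and the gas phase are common to the four reaction energies; a reaction energy is, for both members, the difference between the separate, relaxed molecules of the two sides, left-hand side subtracted from right-hand side; the same structures, optimised at B3LYP-D3(BJ)/def2-SVP, are used for both kinds of energy, and the harmonic frequencies come from that level; in the zero-point-corrected energy each molecule's electronic energy is raised by the zero-point energy of its harmonic vibrations.

In electronic energy the 2-pyridyl member shows a reaction energy of 0.4 kcal/mol, the acetyl(methyl)amino member one of 3.5 kcal/mol; the two differ by 3.1 kcal/mol, with the 2-pyridyl member the lower.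

In the zero-point-corrected energy, 0.6 kcal/mol is computed as the reaction energy of the 2-pyridyl member, 3.9 kcal/mol as that of the acetyl(methyl)amino member, so that the 2-pyridyl member lies 3.3 kcal/mol lower.

The acetyl(methyl)amino member's reaction energy less the 2-pyridyl member's equals the energy of an exchange on paper, in which the acetyl(methyl)amino member's reaction runs forwards and the 2-pyridyl member's backwards.

From electronic energy to the zero-point-corrected energy, +0.2 kcal/mol is the shift of the 2-pyridyl member's reaction energy and +0.4 kcal/mol that of the acetyl(methyl)amino member's; with its sign, the difference is +3.1 kcal/mol before and +3.3 kcal/mol after the change, 0.2 kcal/mol apart.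

For this class the count runs over 242 pairs, which draw on 215 reactions: this change of the kind of energy shifts a reaction energy by 0.3 kcal/mol and the difference within a pair by 0.2 kcal/mol, median sizes; in eight pairs out of ten the difference changes by at most 0.4 kcal/mol; a lower member is named in electronic energy in 153 pairs; in the zero-point-corrected energy that member stays lower in 145, gives way in none, and the call is too close in 8; this pair was itself counted.

Given a further pair from this class, the difference in electronic energy serves as the estimate in the zero-point-corrected energy, to within 0.4 kcal/mol eight times out of ten; the ranking is kept in 145 of 153 ranked pairs; the 0.2 kcal/mol of a difference compares with 0.3 kcal/mol for a reaction energy on its own: larger, though not double; whether the harmonic treatment is right in itself, these counts do not say.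

This pair's own difference changes by 0.2 kcal/mol between the two settings, within the rule's 0.4 kcal/mol; in electronic energy as in the zero-point-corrected energy, the lower reaction energy belongs to the 2-pyridyl member.

How often such an estimate holds was counted on some computed cases of the class; for further cases it may hold less often.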